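Start with the groups on and next to the reacting atoms in this reaction: `C[CH2:1][C:3]Cl>>C/[CH:1]=[CH:3]/Cl`. The step drawn here, read from left to right, is a 1,2-shift of hydrogen in a singlet carbene. What sits on C3, the carbene carbon? You find a chlorine atom and C1, and these are its two neighbours: the drawing gives C3 no hydrogen at all. And what sits on C1? It is a methylene carbon, so you count two hydrogens on it, one of them named H1, and it also carries the methyl group. C1 and C3 are joined by a single bond in the carbene. Read along the skeleton and you have an unbranched chain of three carbons, with the chlorine atom at one end, and no ring anywhere in the drawing. The same chain stands on the right-hand side. Reactant and product hold the same atoms: one molecule goes in and one comes out.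

Which atoms take part, then? You need three labels: C1, C3 and H1. The methyl group and the chlorine atom keep the bonds they have, and so does the unnamed hydrogen on C1. Which bonds change? H1-C1 breaks. H1-C3 forms, and you see that C1 and C3, the two carbons involved, are directly bonded neighbours. C1-C3 rises to a double bond. What is new in the product? It is that double bond, with C3 now bearing the chlorine atom and the former H1, and C1 the methyl group and one hydrogen; the drawing puts the methyl group and the chlorine atom on opposite sides of it.

In this class one molecule passes through the saddle point; level, geometries and harmonic frequencies: B3LYP-D3(BJ)/def2-SVP, gas phase; both barriers count from the reactant at its lowest located minimum. The energy that vibrations keep at absolute zero, the zero-point energy, differs between starting point and saddle point: that difference is added. 10.0 kcal/mol in electronic energy, 8.1 kcal/mol with zero-point energy: a correction of -1.9 kcal/mol. In the 117 reactions counted for this class the median correction is -2.0 kcal/mol, four in five from -2.6 kcal/mol to -1.6 kcal/mol. Among these reactions a correction of -2.0 kcal/mol brought the electronic barrier to the one with zero-point energy, within a margin of 0.6 kcal/mol, in at least four cases in five. What the median correction gives here, 8.0 kcal/mol, misses the computed 8.1 kcal/mol by 0.1 kcal/mol: inside the margin.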